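Bonds made and broken in `C[N:9](O[CH:3]=[CH2:4])[CH:1]=O>>C[N:9]1O[C@H:3]1[CH2:4][CH:1]=O`: C1-C4 forms, N9-C3 forms, N9-C1 breaks, and C3-C4 drops to a single bond. Reading the left side: N9 carries a methyl group, the formyl carbon C1 and an oxygen, and that oxygen holds the vinyl unit of C3 and C4. Reading the right side: N9 still has its methyl group and its oxygen and is now joined to C3, so N9, the oxygen and C3 close a ring of three atoms. C4 is a methylene group linking C3 to the formyl group. So the formyl group has gone from N9 to C4, and N9 has gained C3 as a ring partner.

At the saddle point the reacting atoms form a ring of four atoms. That saddle point and the minima on both sides were optimised at B3LYP-D3(BJ)/def2-SVP, and M06-2X/def2-TZVP and ωB97M-V/def2-TZVP are single points on those geometries. Questions for later me: what does each single-point level do to the barrier, counted against the level of the geometries? How high is the barrier at each level? And what is the reaction energy at each?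

Convention for all of this: barriers are counted from the minimum at the reactant end of the path; unless something else is named they are given in electronic energy, in the gas phase, at B3LYP-D3(BJ)/def2-SVP.

Shifts come ahead of the barriers themselves, one level after the other. Going from B3LYP-D3(BJ)/def2-SVP to M06-2X/def2-TZVP//B3LYP-D3(BJ)/def2-SVP, in electronic energy in the gas phase, lowers the barrier, counted from the minimum at the reactant end of the path, by 1.7 kcal/mol. For the second single-point level, going from B3LYP-D3(BJ)/def2-SVP to ωB97M-V/def2-TZVP//B3LYP-D3(BJ)/def2-SVP, in electronic energy in the gas phase, lowers the barrier, counted from the minimum at the reactant end of the path, by 1.8 kcal/mol.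

That leaves the height of the barrier itself: on the geometries optimised at B3LYP-D3(BJ)/def2-SVP, the saddle point's and those of the minima on both sides, the barrier in electronic energy above the minimum at the reactant end of the path in the gas phase comes to 73.3 kcal/mol at B3LYP-D3(BJ)/def2-SVP, 71.7 kcal/mol at M06-2X/def2-TZVP and 71.5 kcal/mol at ωB97M-V/def2-TZVP.

Now the two ends of the path. Between them the calculation gives a reaction energy of 16.9 kcal/mol in electronic energy between the minima at the two ends of the path at B3LYP-D3(BJ)/def2-SVP in the gas phase. The first single point comes to a reaction energy of 11.2 kcal/mol in electronic energy between the minima at the two ends of the path at M06-2X/def2-TZVP//B3LYP-D3(BJ)/def2-SVP in the gas phase. The second single point yields a reaction energy of 10.8 kcal/mol in electronic energy between the minima at the two ends of the path at ωB97M-V/def2-TZVP//B3LYP-D3(BJ)/def2-SVP in the gas phase.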